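Which bonds have to be made and broken in `Clc1cccc([N:6]=[N+:5]=[N-:9])c1.C/[CH:8]=[CH:1]\C=O>>C[C@H:8]1[N:6](c2cccc(Cl)c2)[N:5]=[N:9][C@H:1]1C=O`? N6-C8 forms between the azide nitrogen that carries the chlorine-bearing ring and the alkene carbon that carries the methyl group. N9-C1 forms between the terminal azide nitrogen and the alkene carbon that carries the carbonyl group. No bond breaks outright: C8-C1 drops to a single bond, and N6-N5 drops to a single bond. In the product, C8, N6, N5, N9 and C1 make up a ring of five atoms.

As drawn, from left to right, this step is a 1,3-dipolar cycloaddition of an azide to an alkene.

What does the saddle point look like? The reacting atoms form a ring of five atoms there, and the structure is s-cis: the oxygen of the carbonyl group on C1 stands on the same side of its bond to C1 as the double bond C8-C1. This saddle point and the minima on both sides were optimised at B3LYP-D3(BJ)/def2-SVP in the gas phase, and every other level is a single point on those geometries. How high is the barrier, and how far does its number differ from level to level?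

Unless the sentence names something else, read every energy as electronic energy at B3LYP-D3(BJ)/def2-SVP in the gas phase and every barrier as measured from the separated molecules. On their way to the ring, the two molecules face a barrier of 11.2 kcal/mol at B3LYP-D3(BJ)/def2-SVP in the gas phase, in electronic energy, above the separated molecules. The next single point brings a barrier of 19.5 kcal/mol at B3LYP/def2-SVP//B3LYP-D3(BJ)/def2-SVP in the gas phase, in electronic energy, above the separated molecules. A change of basis set brings a barrier of 14.8 kcal/mol at B3LYP-D3(BJ)/def2-TZVP//B3LYP-D3(BJ)/def2-SVP in the gas phase, in electronic energy, above the separated molecules. Another functional on the original basis set brings a barrier of 11.1 kcal/mol at PBE0-D3(BJ)/def2-SVP//B3LYP-D3(BJ)/def2-SVP in the gas phase, in electronic energy, above the separated molecules. One further functional on that basis set brings a barrier of 15.2 kcal/mol at ωB97X-D/def2-SVP//B3LYP-D3(BJ)/def2-SVP in the gas phase, in electronic energy, above the separated molecules. The last single point comes to a barrier of 14.1 kcal/mol at M06-2X/6-31G(d)//B3LYP-D3(BJ)/def2-SVP in the gas phase, in electronic energy, above the separated molecules.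

What of the two ends of the step? The ring product comes with a reaction energy of -23.2 kcal/mol at B3LYP-D3(BJ)/def2-SVP in the gas phase, in electronic energy, between the separate, relaxed molecules of the two sides. The next single point brings a reaction energy of -15.4 kcal/mol at B3LYP/def2-SVP//B3LYP-D3(BJ)/def2-SVP in the gas phase, in electronic energy, between the separate, relaxed molecules of the two sides. The change of basis set brings a reaction energy of -17.3 kcal/mol at B3LYP-D3(BJ)/def2-TZVP//B3LYP-D3(BJ)/def2-SVP in the gas phase, in electronic energy, between the separate, relaxed molecules of the two sides. The two further functionals bring a reaction energy of -31.1 kcal/mol at PBE0-D3(BJ)/def2-SVP//B3LYP-D3(BJ)/def2-SVP in the gas phase, in electronic energy, between the separate, relaxed molecules of the two sides and a reaction energy of -30.8 kcal/mol at ωB97X-D/def2-SVP//B3LYP-D3(BJ)/def2-SVP in the gas phase, in electronic energy, between the separate, relaxed molecules of the two sides. The last single point comes to a reaction energy of -31.6 kcal/mol at M06-2X/6-31G(d)//B3LYP-D3(BJ)/def2-SVP in the gas phase, in electronic energy, between the separate, relaxed molecules of the two sides.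

How large is each shift in the barrier against the geometry's own level? Back to the first single point: at B3LYP-D3(BJ)/def2-SVP, in electronic energy, the D3(BJ) dispersion term lowers the barrier, counted from the separated molecules, by 8.3 kcal/mol. With the basis set changed, from B3LYP-D3(BJ)/def2-SVP to B3LYP-D3(BJ)/def2-TZVP//B3LYP-D3(BJ)/def2-SVP the barrier, counted from the separated molecules, rises by 3.6 kcal/mol; both barriers are in electronic energy in the gas phase. For the next functional, from B3LYP-D3(BJ)/def2-SVP to PBE0-D3(BJ)/def2-SVP//B3LYP-D3(BJ)/def2-SVP the barrier, counted from the separated molecules, moves by 0.1 kcal/mol: the two values count as about the same; both barriers are in electronic energy in the gas phase. For the one after it, from B3LYP-D3(BJ)/def2-SVP to ωB97X-D/def2-SVP//B3LYP-D3(BJ)/def2-SVP the barrier, counted from the separated molecules, rises by 4.0 kcal/mol; both barriers are in electronic energy in the gas phase. For the last single point, from B3LYP-D3(BJ)/def2-SVP to M06-2X/6-31G(d)//B3LYP-D3(BJ)/def2-SVP the barrier, counted from the separated molecules, rises by 2.9 kcal/mol; both barriers are in electronic energy in the gas phase. Outside that comparison, ωB97M-V/def2-TZVP, which benchmarks usually find more accurate, gives this step a barrier of 16.6 kcal/mol and a reaction energy of -28.1 kcal/mol on the same geometries.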